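Notes to self on the fork in the cycloaddition of the diene `C[C:7]([CH:2]=[CH2:8])=[CH2:6]` with the nitroso compound `C[N:9]=[O:1]`. The starting structures are identical for all three paths; what differs is which end of the diene meets which atom of the nitrogen-oxygen double bond, and the shape label of the transition state.

The diene has two methylene ends. C6 hangs on C7, the carbon that bears the methyl group. C8 hangs on C2, which bears a hydrogen. On the exo meta path nitrogen goes to the methyl-side end: C6-N9 forms and C8-O1 forms, giving `C[C:7]1=[CH:2][CH2:8][O:1][N:9](C)[CH2:6]1`. On the exo para path and the endo para path the partner is turned round: C8-N9 forms and C6-O1 forms, giving `CC1=CCN(C)OC1`. The two para paths make the same bonds and the same product and go apart by the shape of the transition state, exo against endo. Either product is a six-membered ring that holds nitrogen and oxygen side by side, with the carbon-carbon double bond now in the middle of the old diene. In every path the reacting atoms form a ring of six atoms at the transition state.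

Questions to keep open. How far apart are the two new bonds in each saddle point? Which of the two has come further? How high is each barrier from the common zero?

Geometry to start. The exo meta saddle point shows lengths of 1.94 Å for C6-N9 and 2.29 Å for C8-O1 at the transition state of the exo meta path. The exo para one has lengths of 1.95 Å for C8-N9 and 2.25 Å for C6-O1 at the transition state of the exo para path. The endo para structure comes with lengths of 1.92 Å for C8-N9 and 2.61 Å for C6-O1 at the transition state of the endo para path.

Now bond orders; the bond orders are of Wiberg's kind, in the IAO basis, at B3LYP-D3(BJ)/def2-SVP. On exo meta, C6-N9 stands at 49% of its change in bond order at the transition state of the exo meta path, and C8-O1 stands at 28% of its change in bond order. On exo para, C8-N9 stands at 48% of its change in bond order at the transition state of the exo para path, and C6-O1 stands at 30% of its change in bond order. On endo para, C8-N9 stands at 45% of its change in bond order at the transition state of the endo para path, and C6-O1 stands at 14% of its change in bond order. Worth noting for the endo case that C8-N9 is further along than C6-O1 at the transition state of the endo para path. As for where the saddle points lie along the way, the transition state is early in all three paths.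

Energies next. Convention: unless something else is named, an energy here is an electronic energy at ωB97M-V/def2-TZVP on geometries from B3LYP-D3(BJ)/def2-SVP in the gas phase, and a barrier is counted from the separated molecules. The three barriers come out as follows, in rising order of the barrier in electronic energy above the separated molecules at ωB97M-V/def2-TZVP//B3LYP-D3(BJ)/def2-SVP in the gas phase: the endo para path, 14.8 kcal/mol; the exo meta path, 22.2 kcal/mol, and the exo para path, 22.5 kcal/mol, about the same. What about the product side? The computed reaction energies are, in rising order of the reaction energy in electronic energy between the separate, relaxed molecules of the two sides at ωB97M-V/def2-TZVP//B3LYP-D3(BJ)/def2-SVP in the gas phase: the endo para path, -35.8 kcal/mol, and the exo meta path, -35.8 kcal/mol, and the exo para path, -35.8 kcal/mol, about the same.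

Verdict from the calculation: the endo para path is favoured over the exo meta path, of the paths computed. For the gap, the barrier in electronic energy above the separated molecules at ωB97M-V/def2-TZVP//B3LYP-D3(BJ)/def2-SVP in the gas phase of the endo para path lies 7.4 kcal/mol below that of the exo meta path. Within the para pair, the barrier in electronic energy above the separated molecules at ωB97M-V/def2-TZVP//B3LYP-D3(BJ)/def2-SVP in the gas phase of the endo para path lies 7.7 kcal/mol below that of the exo para path.

Does the geometry's own level tell something about the same three saddle points? There exo meta has an 11.8 kcal/mol barrier in electronic energy above the separated molecules at B3LYP-D3(BJ)/def2-SVP in the gas phase on the exo meta path. Exo para has a 12.1 kcal/mol barrier in electronic energy above the separated molecules at B3LYP-D3(BJ)/def2-SVP in the gas phase on the exo para path. Endo para has a 5.4 kcal/mol barrier in electronic energy above the separated molecules at B3LYP-D3(BJ)/def2-SVP in the gas phase on the endo para path.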